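Read from the drawing, `C[B:6](C)[O:8][CH:4]=[CH2:7].COC(OC)[CH:2]=[O:5]>>COC(OC)[C@H:2]([CH2:7][CH:4]=[O:8])[O:5][B:6](C)C` has two methyl groups on boron B6, an oxygen O8 between boron and the vinyl carbon C4, and a dimethoxymethyl group on the aldehyde carbon C2. The step drawn here, read from left to right, is an aldol addition of a boron enolate to an aldehyde over a ring of six in which boron passes from the enolate's oxygen to the aldehyde's. The left side holds two molecules. The enolate, `[CH2:7]=[CH:4][O:8][B:6](C)C`, carries a carbon-carbon double bond between C4 and its methylene end C7. The aldehyde, `COC([CH:2]=[O:5])OC`, carries a carbon-oxygen double bond between C2 and O5, and the carbon next to C2 is an acetal carbon with two methoxy groups on it. The right side holds one molecule, `COC(OC)[C@H:2]([CH2:7][CH:4]=[O:8])[O:5][B:6](C)C`. Two bonds are new in it: C7-C2 forms between the methylene end and the aldehyde carbon, and B6-O5 forms on the aldehyde's oxygen. One bond is gone: O8-B6 breaks. C7-C4 drops to a single bond, C4-O8 rises to a double bond, and O5-C2 drops to a single bond. C4 is now the carbon of a new aldehyde group, at the end of a chain of two carbons hanging from C2. O5 is now an oxygen between C2 and boron. C2 is a stereocentre in the product, drawn with one configuration. Throughout this class two molecules become one; energies, geometries and harmonic frequencies alike come from B3LYP-D3(BJ)/def2-SVP, gas phase; the two reaction energies told here are taken between the separate, relaxed molecules of the two sides, as the product side's energy less the reactant side's; each species counts as an ideal gas at 1 atm, 298.15 K; what is called the entropy term is minus the temperature times the change of entropy: plus where entropy is lost, minus where it is gained. This step's reaction energy: -33.8 kcal/mol in electronic energy, -17.6 kcal/mol in free energy; the correction is +16.2 kcal/mol. The entropy term, taken alone, is +13.5 kcal/mol: joining two molecules into one turns translation and rotation into vibration; the rest of the correction, +2.7 kcal/mol, is zero-point energy and thermal enthalpy. Leaving the class aside and counting all 30,148 computed steps in which two molecules become one, none larger than 28 non-hydrogen atoms, the median of the corrections is +18.1 kcal/mol and four in five fall between +16.0 kcal/mol and +19.8 kcal/mol; so the rule by the count of molecules reads, for a step of no known class: its electronic reaction energy plus 18.1 kcal/mol, with 2.1 kcal/mol as the margin. That count is mostly of cycloadditions, though, and a whole class of any kind can lie outside its margin, often at about 15 kcal/mol. Narrowed to this class (70 counted steps) the median correction is +16.3 kcal/mol and four in five fall between +15.0 kcal/mol and +16.9 kcal/mol; this step's own correction lies inside that range. With the class known, add 16.3 kcal/mol to a further step's electronic reaction energy to get the one in free energy, with a margin of 1.3 kcal/mol, and at least four in five of the counted corrections lie that near the median; the margins told here describe the correction's spread, not the reaction energy's accuracy. On this step the rule by the count of molecules gives -15.7 kcal/mol against -17.6 kcal/mol computed: 1.9 kcal/mol apart, inside the count's margin of 2.1 kcal/mol. Worked with the class's median, -33.8 kcal/mol plus 16.3 kcal/mol comes to -17.5 kcal/mol, which lies 0.1 kcal/mol from the computed -17.6 kcal/mol, inside the class's margin of 1.3 kcal/mol; the nearer estimate is the class's.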